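I begin with the step as drawn: `Cl[c:1]1nc[cH:8][n:9][n:4]1.COc1ccccc1C[C:6]#[CH:2]>>COc1ccccc1C[c:6]1[c:1](Cl)nc[cH:8][cH:2]1.[N:9]#[N:4]`. C1 carries the chlorine and sits between N4 and the unlabelled ring nitrogen. C8 carries a hydrogen and is bonded to N9, and N9 is bonded to N4. That is the six-membered ring of `Clc1nccnn1`. On the other partner, `[CH:2]#[C:6]Cc1ccccc1OC`, C2 is the alkyne end with its hydrogen. C6 carries the methylene that links the alkyne to the benzene ring, and the methoxy group stands on the ring carbon next to the one bearing that methylene.

Now I count the changes. C1-C6 forms. C8-C2 forms. C1-N4 breaks. N9-C8 breaks. N4 and N9 leave as dinitrogen, `N#N`. The new six-membered ring of `COc1ccccc1C[c:6]1[cH:2][cH:8]cn[c:1]1Cl` keeps the chlorine on C1, next to the ring nitrogen.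

The step drawn here, read from left to right, is a Diels-Alder reaction of a triazine or pyridazine with an alkyne in which dinitrogen leaves in the same kinetic step. From the saddle point the path followed at this level leads down to the aromatic ring and dinitrogen and passes the bicyclic adduct's geometry without stopping at a minimum.

I take that path as given and ask what is open. How high is its saddle point? How far does that number differ from level to level on these same structures? And what does each level give for the whole reaction?

The saddle point and the minima on both sides were optimised at B3LYP-D3(BJ)/def2-SVP, and every other level here is a single point on those structures. The level is B3LYP-D3(BJ)/def2-SVP in the gas phase, the energies are given in electronic energy and a barrier is counted from the separated molecules, unless something else is named.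

I start at the geometry's own level. For this saddle point the calculation finds a 17.7 kcal/mol barrier above the separated molecules, in electronic energy at B3LYP-D3(BJ)/def2-SVP in the gas phase. For the whole reaction I write down a reaction energy of -105.0 kcal/mol between the separate, relaxed molecules of the two sides, in electronic energy at B3LYP-D3(BJ)/def2-SVP in the gas phase.

I keep the basis set and turn to B3LYP/def2-SVP. The same saddle point now carries a 27.1 kcal/mol barrier above the separated molecules, in electronic energy at B3LYP/def2-SVP//B3LYP-D3(BJ)/def2-SVP in the gas phase. The two sides of the reaction stand apart by a reaction energy of -99.5 kcal/mol between the separate, relaxed molecules of the two sides, in electronic energy at B3LYP/def2-SVP//B3LYP-D3(BJ)/def2-SVP in the gas phase. In electronic energy in the gas phase, the change from B3LYP-D3(BJ)/def2-SVP to B3LYP/def2-SVP//B3LYP-D3(BJ)/def2-SVP raises the barrier, counted from the separated molecules, by 9.4 kcal/mol.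

Next I go from one basis set to another, and B3LYP-D3(BJ)/6-31G(d) is the next level to try. On these structures I get a 16.8 kcal/mol barrier above the separated molecules, in electronic energy at B3LYP-D3(BJ)/6-31G(d)//B3LYP-D3(BJ)/def2-SVP in the gas phase. The reaction comes with a reaction energy of -104.7 kcal/mol between the separate, relaxed molecules of the two sides, in electronic energy at B3LYP-D3(BJ)/6-31G(d)//B3LYP-D3(BJ)/def2-SVP in the gas phase. In electronic energy in the gas phase, the change from B3LYP-D3(BJ)/def2-SVP to B3LYP-D3(BJ)/6-31G(d)//B3LYP-D3(BJ)/def2-SVP moves the barrier, counted from the separated molecules, by 0.9 kcal/mol: the two values count as about the same.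

Then B3LYP-D3(BJ)/def2-TZVP. The saddle point of the triazine and the alkyne here has a 21.5 kcal/mol barrier above the separated molecules, in electronic energy at B3LYP-D3(BJ)/def2-TZVP//B3LYP-D3(BJ)/def2-SVP in the gas phase. For the reaction the calculation gives a reaction energy of -102.4 kcal/mol between the separate, relaxed molecules of the two sides, in electronic energy at B3LYP-D3(BJ)/def2-TZVP//B3LYP-D3(BJ)/def2-SVP in the gas phase. In electronic energy in the gas phase, the change from B3LYP-D3(BJ)/def2-SVP to B3LYP-D3(BJ)/def2-TZVP//B3LYP-D3(BJ)/def2-SVP raises the barrier, counted from the separated molecules, by 3.8 kcal/mol.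

I move on to the last two levels on my list. This single point assigns the saddle point a 19.4 kcal/mol barrier above the separated molecules, in electronic energy at M06-2X/6-31G(d)//B3LYP-D3(BJ)/def2-SVP in the gas phase. The reaction carries a reaction energy of -105.8 kcal/mol between the separate, relaxed molecules of the two sides, in electronic energy at M06-2X/6-31G(d)//B3LYP-D3(BJ)/def2-SVP in the gas phase. In electronic energy in the gas phase, the change from B3LYP-D3(BJ)/def2-SVP to M06-2X/6-31G(d)//B3LYP-D3(BJ)/def2-SVP raises the barrier, counted from the separated molecules, by 1.7 kcal/mol.

That leaves M06-2X/6-311+G(d,p). I note a 20.5 kcal/mol barrier above the separated molecules, in electronic energy at M06-2X/6-311+G(d,p)//B3LYP-D3(BJ)/def2-SVP in the gas phase. Beside it goes a reaction energy of -104.9 kcal/mol between the separate, relaxed molecules of the two sides, in electronic energy at M06-2X/6-311+G(d,p)//B3LYP-D3(BJ)/def2-SVP in the gas phase. In electronic energy in the gas phase, the change from B3LYP-D3(BJ)/def2-SVP to M06-2X/6-311+G(d,p)//B3LYP-D3(BJ)/def2-SVP raises the barrier, counted from the separated molecules, by 2.8 kcal/mol.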